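The pyrazole stays the same on both sides of this step, with its phenyl on nitrogen, its methyl and its chlorophenoxy group. The mesyl group and the ethylenediamine chain stay too. Here is the aldehyde with the ruthenium hydride complex: `Cc1nn(-c2ccccc2)c(Oc2cccc(Cl)c2)c1[CH:1]=[O:5].[RuH:4]<-1<-2<-3<-4<-56(<-[cH]7[c]1(C)[cH]5[c]2(C)[cH]3[c]47C)<-[NH2:3]CC[N]6S(=O)(=O)C>>Cc1nn(-c2ccccc2)c(Oc2cccc(Cl)c2)c1[CH2:1][OH:5].[Ru:4]<-1<-2<-3<-4<-56(<-[cH]7[c]5(C)[cH]1[c]4(C)[cH]2[c]37C)[N](S(=O)(C)=O)CC[NH:3]6`. The source of energies and geometries is the neural network potential OrbMol v2. What sits on the metal? The ligands of Ru4 at the start include mesitylene and a mesylated ethylenediamine. Ru4 also holds H4, and N3 carries H3. What moves? In the drawing C1-H4 and O5-H3 form while Ru4-H4 and N3-H3 break. In kind, the step is a transfer of two hydrogens, one from ruthenium and one from nitrogen, to a carbonyl group. At the start and at the end the two molecules lie together as a single complex.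

The forecaster had the drawing, the kind of step, the method and a note on the starting form, and no number. The forecaster read H4 on the metal as the nucleophile and N3-H3 as the acid, and it expected one concerted, uneven passage through a ring of atoms, with H4 reaching C1 first and H3 following onto O5 as charge built there. It reasoned that O5 already accepted a hydrogen bond from N3-H3 in the first minimum, which left the barrier small. It judged that the pyrazole and its aryloxy oxygen fed electrons into the carbonyl and dulled C1, and that the mesyl group tamed the hydride, both raising the barrier a little, while the electron-rich mesitylene and its contact with the aryl group pushed back. For the energy of the step, it weighed a lost conjugated carbonyl and an unsaturated metal against a gained pair of strong bonds to hydrogen and an alcohol still hydrogen-bonded to the complex, and it expected a result just downhill. At the saddle point, it expected Ru4-H4 stretched only a little and C1-H4 still long.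

Now the path itself. The path runs through to the alcohol, and it is less sure that no ion pair, with the hydride alone moved, lies on the way behind a saddle point of its own. In the arrangement computed, the aromatic ring on C1 faces the ring ligand of Ru4. The hydride still bridges metal and carbon at the transition state, nearer to carbon, while the proton is on the move. I take the hydride first. At the saddle point C1-H4 stands at 1.21 Å. The guess for C1-H4 in the transition structure, 1.55 Å, proved 0.34 Å too long. At the transition state Ru4-H4 reads 1.92 Å. For Ru4-H4 in the transition structure the guess came to 1.73 Å, 0.19 Å too short. The angle Ru4-H4-C1 measures 150° in the transition structure. Then the proton. N3-H3 is 1.18 Å in the transition state, and O5-H3 is 1.32 Å in the transition structure. At the transition state the angle N3-H3-O5 comes to 167°. I check the neighbours of the moving hydrogens. O5-C1 is 1.33 Å at the saddle, and Ru4-N3 is 2.08 Å at the saddle. No bond lengths are given for the start and the end, as too few were checked. Energies next. OrbMol v2 aims to copy ωB97M-V/def2-TZVPD, and a small network taught at that level on similar steps corrected its electronic energies. Zero-point energy is left out of the electronic energies, while a hydrogen moves in this step. Energies are gas-phase electronic energy, measured from the first minimum. The step has a 16.5 kcal/mol barrier. The barrier counts from one arrangement and conformer of the partners, and a lower one is not ruled out. On the barrier the forecaster gave 9.0 kcal/mol, which is 7.5 kcal/mol too low. The second minimum sits 2.0 kcal/mol above the first. The alcohol complex sits behind a barrier of 14.5 kcal/mol for the way back. For the end minus the start the guess stood at -2.0 kcal/mol, 4.0 kcal/mol too low.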